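Four bonds have to be made or broken in `CC[S:2]CC1OCCO1.C[C:8](=[O:5])[O:3][OH:9]>>CC[S@:2](CC1OCCO1)=[O:9].C[C:8]([OH:5])=[O:3]`: S2-O9 and H9-O5 form, while O9-H9 and O9-O3 break. O9 leaves O3 for S2, and H9 leaves O9 for O5. In the drawn structures, O3-C8 rises to a double bond and C8-O5 drops to a single bond. The five-membered ring with its two oxygens and the ethyl group on sulfur are drawn alike on both sides.

As drawn, from left to right, this step is an oxidation of a sulfide or thiophene at sulfur by a peracid. The barrier is computed for the neutral sulfide and the neutral peracid in the gas phase, so it gives no rate, and this step alone does not show how a sulfide compares with its sulfoxide.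

The saddle point of this step and the minima on both sides were optimised at B3LYP-D3(BJ)/def2-SVP, and every other level named below is a single point on those geometries. How high does the barrier come out at each level? What does each move away from the geometry's own level do to that number? And what reaction energy belongs to each level? The level is B3LYP-D3(BJ)/def2-SVP in the gas phase, the energies are given in electronic energy and a barrier is counted from the separated molecules, unless something else is named.

Take the shifts in the barrier, beginning with the level that keeps the name of the geometry's own functional. With B3LYP-D3(BJ)/def2-SVP as the reference, B3LYP-D3(BJ)/def2-TZVP//B3LYP-D3(BJ)/def2-SVP moves the barrier, counted from the separated molecules, by no more than 0.7 kcal/mol, in electronic energy in the gas phase: the two values count as about the same. A second single point uses another functional and another basis set: with B3LYP-D3(BJ)/def2-SVP as the reference, ωB97X-D/6-311+G(d,p)//B3LYP-D3(BJ)/def2-SVP gives a barrier, counted from the separated molecules, that is 8.4 kcal/mol higher, in electronic energy in the gas phase. The third has the functional of the second and the basis set of the geometry's own level: with B3LYP-D3(BJ)/def2-SVP as the reference, ωB97X-D/def2-SVP//B3LYP-D3(BJ)/def2-SVP gives a barrier, counted from the separated molecules, that is 10.6 kcal/mol higher, in electronic energy in the gas phase.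

Now the barriers themselves, with the geometry's own level in front and the others in the same order. On the geometries optimised at B3LYP-D3(BJ)/def2-SVP, the saddle point's and those of the minima on both sides, the barrier in electronic energy above the separated molecules in the gas phase comes to 4.0 kcal/mol at B3LYP-D3(BJ)/def2-SVP, 4.7 kcal/mol at B3LYP-D3(BJ)/def2-TZVP, 12.4 kcal/mol at ωB97X-D/6-311+G(d,p) and 14.6 kcal/mol at ωB97X-D/def2-SVP.

The two ends of the step remain, taken as separate molecules. The geometry's own level gives a reaction energy of -30.7 kcal/mol in electronic energy between the separate, relaxed molecules of the two sides at B3LYP-D3(BJ)/def2-SVP in the gas phase. Next stands a reaction energy of -42.5 kcal/mol in electronic energy between the separate, relaxed molecules of the two sides at B3LYP-D3(BJ)/def2-TZVP//B3LYP-D3(BJ)/def2-SVP in the gas phase. The second single point gives a reaction energy of -32.2 kcal/mol in electronic energy between the separate, relaxed molecules of the two sides at ωB97X-D/6-311+G(d,p)//B3LYP-D3(BJ)/def2-SVP in the gas phase. The third gives a reaction energy of -30.1 kcal/mol in electronic energy between the separate, relaxed molecules of the two sides at ωB97X-D/def2-SVP//B3LYP-D3(BJ)/def2-SVP in the gas phase. Outside that comparison, for steps of this kind the more reliable ωB97M-V/def2-TZVP puts the reaction energy about 10 kcal/mol lower than ωB97X-D/6-311+G(d,p) does, which would make it about -42 kcal/mol for this step.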